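I begin with what is drawn. The formyl member is `COC(=O)C[N:7]=[N+:1]=[N-:6].C[C:3](C=O)=[CH2:8]>>COC(=O)C[N:7]1[N:1]=[N:6][C@@:3](C)(C=O)[CH2:8]1`. The azide is `COC(=O)C[N:7]=[N+:1]=[N-:6]` in both members, with a methylene and then the ester group on N7. The methyl member has `[CH2:8]=[C:3](C)C` as its alkene. In both alkenes C8 is a bare methylene end. C3 carries a methyl group in both, and its second group is the one that varies: formyl or methyl. The change sits directly on a reacting atom. Two bonds form, N7-C8 and N6-C3, and a ring of five atoms closes. I fix that before going on.

Here I turn to what a forecaster expected from the structures alone. The forecaster reasoned that a conjugated formyl group would pull electron density out of the double bond and lower its accepting orbital. It reasoned that the azide would then interact more strongly with that alkene. The forecaster argued that a methyl group would be a weak donor and would raise the same orbital. Both alkenes would have two non-hydrogen groups on C3, so the forecaster concluded that the difference should be almost entirely electronic. The forecaster expected the formyl member to have the lower barrier and also guessed the size of the gap.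

What follows is electronic energy at ωB97M-V/def2-TZVP on geometries from B3LYP-D3(BJ)/def2-SVP in the gas phase, with each barrier counted from the separated molecules, wherever nothing else is named. The blind forecast that the formyl member would have the lower barrier holds: the barrier in electronic energy above the separated molecules at ωB97M-V/def2-TZVP//B3LYP-D3(BJ)/def2-SVP in the gas phase for the methyl member, 20.9 kcal/mol, is higher than that for the formyl member, 17.1 kcal/mol. On the size of the gap, the blind forecast of 4.0 kcal/mol for the gap by which the formyl member would lie below the other, both barriers taken in electronic energy above the separated molecules at ωB97M-V/def2-TZVP//B3LYP-D3(BJ)/def2-SVP in the gas phase, came out 0.2 kcal/mol too large, which counts as a hit. In the calculation, the barrier in electronic energy above the separated molecules at ωB97M-V/def2-TZVP//B3LYP-D3(BJ)/def2-SVP in the gas phase of the formyl member lies 3.8 kcal/mol below that of the methyl member. A second pair of barriers stands beside these: the barrier in electronic energy above the separated molecules at B3LYP-D3(BJ)/def2-SVP in the gas phase for the methyl member, 14.2 kcal/mol, is higher than that for the formyl member, 9.6 kcal/mol.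

Now the transition states. The varied group stands on C3. The bond I ask about is N6-C3. N6-C3 at the transition state of the formyl member, 2.31 Å, is longer than that bond at the transition state of the methyl member, 2.18 Å. I move to the other end of the azide. N7-C8 is next. N7-C8 at the transition state of the formyl member, 2.03 Å, is shorter than that bond at the transition state of the methyl member, 2.17 Å. Now I take each member alone. Within the formyl member, N6-C3 at the transition state of the formyl member, 2.31 Å, is longer than N7-C8, 2.03 Å. Within the methyl member, N7-C8 at the transition state of the methyl member, 2.17 Å, and N6-C3, 2.18 Å, are about the same.

A definition before I go on: by bond order is meant the Wiberg bond order in the IAO basis, at B3LYP-D3(BJ)/def2-SVP. How far have the two forming bonds come? The mean share of their change in bond order that the two forming bonds have made at the transition state of the methyl member, 33%, and that at the transition state of the formyl member, 34%, are about the same. The transition state is early in both members. How evenly do they change? The synchronicity at the transition state of the methyl member, 0.99, is larger than that at the transition state of the formyl member, 0.80. Where does each member end? The reaction energy in electronic energy between the separate, relaxed molecules of the two sides at ωB97M-V/def2-TZVP//B3LYP-D3(BJ)/def2-SVP in the gas phase for the formyl member, -29.4 kcal/mol, is higher than that for the methyl member, -33.5 kcal/mol.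

Does a bond length at the transition state go along with the barrier here?

In this pair the lower barrier in electronic energy above the separated molecules at ωB97M-V/def2-TZVP//B3LYP-D3(BJ)/def2-SVP in the gas phase goes with the shorter N7-C8 distance at the transition state.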